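`[CH:8]#[N+:1][O-:2].FC(F)(F)/[N:6]=[CH:4]/c1ccccc1>>FC(F)(F)[N:6]1[CH:8]=[N:1][O:2][C@H:4]1c1ccccc1`

`C=C[C:8]#[N+:1][O-:2].FC(F)(F)/[N:6]=[CH:4]/c1ccccc1>>C=C[C:8]1=[N:1][O:2][C@H:4](c2ccccc2)[N:6]1C(F)(F)F`

The two reactions drawn here belong to one class: read from left to right, each is a 1,3-dipolar cycloaddition of a nitrile oxide to an imine.

One change only: the hydrogen on C8 in the hydrogen member is a vinyl group in the vinyl member. Everything else in the two drawings is identical, apart from the configuration drawn at C4 in the products, which is arbitrary: each reaction gives both enantiomers. The first molecule in each reaction is the nitrile oxide: C8 triply bonded to N1, N1 with the formal positive charge, and O2 on N1 with the formal negative charge. The second molecule is the same imine in both: N6 double-bonded to C4, a trifluoromethyl group on N6, and a phenyl ring and a hydrogen on C4.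

Two bonds form in both reactions, C8-N6 and O2-C4. Worth keeping straight: the nitrile oxide carbon C8 pairs with the imine nitrogen, and the oxygen O2 pairs with the imine carbon. No bond is drawn as breaking. C8-N1 is drawn triple in the nitrile oxide and double in the product; N6-C4 is drawn double in the imine and single in the product.

Position of the varied group: directly on C8, a reacting atom that gains a bond. The vinyl group's own carbon-carbon double bond is drawn unchanged on both sides.

Each product is a neutral five-membered ring, running C8, N1, O2, C4, N6 and back to C8. C8 keeps its group, N6 its trifluoromethyl group, and C4 its phenyl ring and hydrogen; C4 is a stereocentre, drawn as one configuration.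

The zero of both barriers is the separated molecules; no lower barrier is named where the two lie within 1.0 kcal/mol; the numbers compared are barriers at B3LYP-D3(BJ)/def2-SVP in the gas phase; the geometries come from B3LYP-D3(BJ)/def2-SVP for both kinds of energy, the harmonic frequencies from the same level; for the free energies every molecule counts as an ideal gas at 1 atm and 298.15 K; at the saddle point the two molecules move as one: of two molecules' translation and rotation only one molecule's is left, and the free energy counts that loss where the electronic energy does not.

In electronic energy the calculation gives 9.5 kcal/mol for the hydrogen member and 7.2 kcal/mol for the vinyl member; the vinyl member's is the lower by 2.3 kcal/mol.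

The hydrogen member comes to a barrier of 22.1 kcal/mol in free energy, the vinyl member to one of 20.7 kcal/mol; between the two lies a gap of 1.4 kcal/mol, the vinyl member being the lower.

The change from electronic energy to free energy moves the hydrogen member's barrier by +12.6 kcal/mol and the vinyl member's by +13.5 kcal/mol; the gap between the two, counted as the vinyl member's barrier less the hydrogen member's, changes from -2.3 kcal/mol to -1.4 kcal/mol, by 0.9 kcal/mol.

Taking the counted pairs of the class together, 70 pairs of 61 reactions, the median size of a barrier's move is 13.1 kcal/mol, that of a gap's move 0.8 kcal/mol; 1.5 kcal/mol or less is the move of eight gaps in ten; the order that is called in electronic energy, in 59 pairs, stands in free energy in 46, is turned round in none and is too close to call in 13; this pair is among those counted.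

As for a further pair of this class, the gap in free energy is estimated as the gap in electronic energy, plus or minus 1.5 kcal/mol in eight cases of ten; a barrier by itself moves by 13.1 kcal/mol in the median, at least twice as far as a gap (0.8 kcal/mol); these numbers leave aside how near the harmonic treatment comes to the truth.

Here the gap moves by 0.9 kcal/mol, which is within the allowance of 1.5 kcal/mol; the vinyl member has the lower barrier in electronic energy and in free energy alike: the order holds.

How often such an estimate holds was counted on some computed cases of the class; for further cases it may hold less often.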